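Which number is the barrier of this step, when one saddle point can be quoted with so many values?

Let us begin with the structures as drawn: `C[N:3]=[N+:1]=[N-:9].CC(C)/[CH:7]=[CH:8]/C>>CC(C)[C@H:7]1[N:9]=[N:1][N:3](C)[C@@H:8]1C`. In the azide chain, N3 carries a methyl group, N1 stands in the middle, and N9, the terminal nitrogen, carries no group at all. On the alkene, C7 carries an isopropyl group and C8 a methyl group, and each of these two carbons also keeps one hydrogen. The new bonds are N3-C8 and N9-C7, and the product is a ring of five atoms with C7, N9, N1, N3 and C8 as its members.

The step drawn here, read from left to right, is a 1,3-dipolar cycloaddition of an azide to an alkene.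

So there are three things to ask about any number you meet. What kind of energy is it? How far does the value move from one kind to the next? From which starting point is it counted?

Let us fix the convention: the level is ωB97M-V/def2-TZVP//B3LYP-D3(BJ)/def2-SVP in the gas phase, the energies are given in electronic energy and a barrier is counted from the separated molecules, unless something else is named. On that footing, the saddle point stands at a barrier of 21.4 kcal/mol at ωB97M-V/def2-TZVP//B3LYP-D3(BJ)/def2-SVP in the gas phase, in electronic energy, above the separated molecules.

Now walk through the kinds of energy, one at a time. With zero-point energy, the calculation has a barrier of 22.6 kcal/mol at ωB97M-V/def2-TZVP//B3LYP-D3(BJ)/def2-SVP in the gas phase, in electronic energy with zero-point energy, above the separated molecules. Enthalpy is the next stop, with a barrier of 21.9 kcal/mol at ωB97M-V/def2-TZVP//B3LYP-D3(BJ)/def2-SVP in the gas phase, in enthalpy, above the separated molecules. Free energy comes after it, and there the step shows a barrier of 35.2 kcal/mol at ωB97M-V/def2-TZVP//B3LYP-D3(BJ)/def2-SVP in the gas phase, in free energy (harmonic, 1 atm), above the separated molecules.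

The low modes can be treated another way. The treatment after Grimme gives each vibration an entropy between that of a harmonic oscillator and that of a free rotor, closer to the rotor the softer the vibration, while zero-point energy and enthalpy stay harmonic. With it, the step shows a barrier of 35.7 kcal/mol at ωB97M-V/def2-TZVP//B3LYP-D3(BJ)/def2-SVP in the gas phase, in free energy (low modes after Grimme, 1 atm), above the separated molecules.

The standard state is the last switch. The harmonic treatment then gives a barrier of 33.3 kcal/mol at ωB97M-V/def2-TZVP//B3LYP-D3(BJ)/def2-SVP in the gas phase, in free energy (harmonic, 1 M), above the separated molecules. The treatment after Grimme gives a barrier of 33.8 kcal/mol at ωB97M-V/def2-TZVP//B3LYP-D3(BJ)/def2-SVP in the gas phase, in free energy (low modes after Grimme, 1 M), above the separated molecules.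

Up to here, every count began at the separated molecules. The two partners also form a complex, and that is a starting point of its own. Counted from there, the same saddle point stands at a barrier of 25.1 kcal/mol at ωB97M-V/def2-TZVP//B3LYP-D3(BJ)/def2-SVP in the gas phase, in electronic energy, above the complex of the two partners. In free energy, the same start gives a barrier of 27.3 kcal/mol at ωB97M-V/def2-TZVP//B3LYP-D3(BJ)/def2-SVP in the gas phase, in free energy (low modes after Grimme, 1 M), above the complex of the two partners.

Now for where the step leads. The path ends with a -28.5 kcal/mol reaction energy at ωB97M-V/def2-TZVP//B3LYP-D3(BJ)/def2-SVP in the gas phase, in electronic energy, between the minima at the two ends of the path. The calculation also has a -23.9 kcal/mol reaction energy at B3LYP-D3(BJ)/def2-SVP in the gas phase, in electronic energy, between the minima at the two ends of the path.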